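Two bonds have to be made in `Br[C:3]#[N+:5][O-:2].COC(=O)[C:6]#[C:1]C(F)(F)F>>COC(=O)[c:6]1[c:3](Br)[n:5][o:2][c:1]1C(F)(F)F`: C3-C6 and O2-C1, each joining an atom of one molecule to an atom of the other. The step drawn here, read from left to right, is a 1,3-dipolar cycloaddition of a nitrile oxide to an alkyne. The nitrile oxide `[O-:2][N+:5]#[C:3]Br` is a chain of C3, N5 and O2, with bromine on C3, a triple bond C3-N5, a formal positive charge on N5 and a formal negative charge on O2. The alkyne `COC(=O)[C:6]#[C:1]C(F)(F)F` has a triple bond C6-C1 with a substituent at each end: C6 carries a methyl ester group and C1 a trifluoromethyl group. No bond breaks outright: C3-N5 and C6-C1 each drop to a double bond as drawn. The product `COC(=O)[c:6]1[c:3](Br)[n:5][o:2][c:1]1C(F)(F)F` has a new five-membered ring of O2, N5, C3, C6 and C1, with C3 bonded to C6 and C1 bonded to O2, and N5 and O2 are formally neutral in it. Counted from the separated molecules: electronic energies, gas phase, geometries from B3LYP-D3(BJ)/def2-SVP throughout. 4.3 kcal/mol at B3LYP-D3(BJ)/def2-SVP, 6.6 kcal/mol at B3LYP-D3(BJ)/def2-TZVP: this step's barrier moves by +2.3 kcal/mol between the two. Eight of ten of the 138 steps of its class computed alike show a move between +2.1 kcal/mol and +3.7 kcal/mol, with a median of +2.8 kcal/mol: this step lies inside that span. For a next step computed alike expect the barrier at B3LYP-D3(BJ)/def2-TZVP within 0.9 kcal/mol of its barrier at B3LYP-D3(BJ)/def2-SVP plus the class's median: it held in eight of ten or more of these steps. On this step itself the barrier at B3LYP-D3(BJ)/def2-SVP lies 2.3 kcal/mol from the one at B3LYP-D3(BJ)/def2-TZVP; the median added brings it to 7.1 kcal/mol, 0.5 kcal/mol away: within the allowance. The 138 steps counted include this step.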